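The bonds to be made and broken are read from the step as drawn: `NC(C[C:9](=O)[OH:2])C(N)[CH3:6]>>NC1C[C:9](=O)[CH2:6]C1N.[OH2:2]`. The steps classed with this one are steps that start from one molecule, taken from two public data sets and computed anew; they share one pattern of bonds with it: a carbon-carbon bond forms, a hydrogen-oxygen bond forms, a carbon-hydrogen bond breaks and a carbon-oxygen bond breaks. For the class it counts which bonds change and which of them share an atom, nothing else in the molecule; no member has more than 10 non-hydrogen atoms.

C6-C9 and O2-H6 have to be made; C6-H6 and C9-O2 have to be broken. The reactant is an open chain of five carbons with a carboxylic acid group at one end and a methyl group at the other, and it carries no formal charge. C9 is the acid carbon: it bears a double-bonded oxygen, the hydroxyl oxygen O2 and a methylene group. O2 bears one hydrogen of its own beside its bond to C9. C6 is the methyl carbon: it bears three hydrogens, H6 among them, and is bonded to a carbon with an amino group. Three carbons stand between C6 and C9: the methylene beside C9 and two neighbouring carbons that each bear an amino group and a hydrogen. At the saddle point C6, H6, O2 and C9 form a ring of four atoms. The new C6-C9 bond closes a five-membered ring of carbons, a cyclopentanone, in which C9 is now the ketone carbon and C6 a ring methylene with two hydrogens. O2 leaves with H6 and its own hydrogen as water.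

The two barriers are taken from the minimum at the reactant end of the path; one level serves throughout, B3LYP-D3(BJ)/def2-SVP, for geometries and harmonic frequencies too; free energies are for an ideal gas at 1 atm, 298.15 K; in this class one molecule passes through the saddle point. A free energy of activation holds more than the electronic barrier: the changes in zero-point energy and thermal enthalpy, and the entropy change times minus the temperature. This step's barrier goes from 79.1 kcal/mol in electronic energy to 75.8 kcal/mol in free energy: by -3.3 kcal/mol. Among 34 steps of this class the correction runs from -6.7 kcal/mol to -3.3 kcal/mol in four cases of five, with -4.8 kcal/mol as its median; the step told here lies at the upper end of that range. For a further step of the class: its electronic barrier less 4.8 kcal/mol, margin 1.9 kcal/mol: enough in at least four of five counted steps. On this step the rule predicts 74.3 kcal/mol, the calculation finds 75.8 kcal/mol, 1.5 kcal/mol away, inside the margin.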